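Start with the groups on the reacting atoms in `C/[N:8]=[CH:9]/[CH-:1][N+:4]#[C:3]c1ccncc1>>C[n:8]1[cH:9][cH:1][n:4][c:3]1-c1ccncc1`: C3 carries a pyridine ring, joined through the ring carbon across from the pyridine nitrogen, and N8 carries a methyl group. The step drawn here, read from left to right, is a ring closure of a C-imidoyl nitrile ylide to an imidazole. The open chain of the reactant runs from N8 to C9, on to C1, and through N4 to C3. C9 and C1 each bear one hydrogen. N8 is double-bonded to C9, and N4 is triple-bonded to C3. C1 carries the formal negative charge and N4 the formal positive charge. One bond forms, C3-N8, and it closes a five-membered ring of N8, C9, C1, N4 and C3. C9-N8 drops to a single bond, C1-C9 rises to a double bond, and C3-N4 drops to a double bond. The product is a neutral imidazole with no formal charges, in which N8 bears the methyl group and C3, now bonded to both ring nitrogens, bears the pyridine ring. Electronic energies in the gas phase, barriers from the reactant at its lowest located minimum; both levels on geometries from B3LYP-D3(BJ)/def2-SVP. Between B3LYP-D3(BJ)/def2-SVP and B3LYP-D3(BJ)/def2-TZVP this step's barrier moves by +0.1 kcal/mol: from 1.5 kcal/mol to 1.6 kcal/mol. The 77 steps of its class computed alike show +0.3 kcal/mol in the median for that change, eight of ten between -0.1 kcal/mol and +0.8 kcal/mol: this step lies inside that span. At +0.3 kcal/mol the class's median move adds little, so the allowance matters most; take the barrier at B3LYP-D3(BJ)/def2-SVP of a next step computed alike and add the median of its class; the barrier at B3LYP-D3(BJ)/def2-TZVP should lie within 0.5 kcal/mol of that: in eight of ten cases or more a counted step stayed within the allowance. If nothing is added, this step's barrier at B3LYP-D3(BJ)/def2-SVP is 0.1 kcal/mol off the one at B3LYP-D3(BJ)/def2-TZVP; the sum with the median is 1.8 kcal/mol, 0.2 kcal/mol the distance left: within the allowance; here the barrier at B3LYP-D3(BJ)/def2-SVP taken as it is lies nearer than the sum. This step is one of the 77 steps counted.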